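Notes to self on the insertion of formaldehyde into an amidine carbon-nitrogen bond. The forecaster thought at once of a four-membered cyclic transition state. The reaction as drawn is `[O:3]=[CH2:9].[H]/N=[C:1](/C)[NH:5]C#N>>[H]/N=[C:1](/C)[O:3][CH2:9][NH:5]C#N`. The reactants are `[O:3]=[CH2:9]` and `[H]/N=[C:1](/C)[NH:5]C#N`, and the single product is `[H]/N=[C:1](/C)[O:3][CH2:9][NH:5]C#N`. From the drawings alone: C9-N5 forms, C1-O3 forms, N5-C1 breaks, and the double bond C9-O3 drops to a single bond. The four reacting atoms C1, O3, C9 and N5 make the ring at the saddle point. C1 carries the methyl group and the imino nitrogen, and N5 carries the cyano group.

Now the reasoning toward each guess. The forecaster reasoned that a four-centre arrangement should give poor orbital overlap, so the barrier should be high. It thought the imino nitrogen could stabilise positive charge building at C1, and that this should take something off the cost. The forecaster judged formaldehyde to be the most reactive carbonyl partner available, which should keep the barrier from being extreme. On the position, the forecaster expected an energy release from trading one pi bond and one sigma bond for two sigma bonds, and it reasoned that this should keep the transition state from being late. Its guess was a central transition state. On the lengths, the forecaster assumed that the imino nitrogen makes C1 electrophilic, so the oxygen attack should be the more advanced of the two new bonds. It thought the cyano group should make N5 a weak nucleophile toward C9. The forecaster therefore expected C1-O3 to be the shorter contact at the transition state, and it expected C9-N5 to be somewhat longer.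

Where the numbers come from, before any of them appears.

The RGD1 data set reports no path followed from this saddle point at a DFT level; it assigned the saddle point to this reaction with a trained classifier. The saddle point and the energies are the set's: electronic energies at B3LYP-D3/TZVP in the gas phase, each side as the set optimised it, each molecule on its own. Ours, at B3LYP-D3(BJ)/def2-SVP on the set's geometries, are the bond orders (Wiberg, IAO basis) and the IAO charges.

Geometry of the four-membered ring comes next in these notes. The saddle point shows lengths of 1.83 Å for C9-N5 and 2.17 Å for C1-O3 and 2.13 Å for N5-C1 at the transition state. For the two new bonds the bond orders are the thing to check: the bond order of C1-O3 at the transition state, 0.20, is smaller than that of C9-N5, 0.52. The breaking bond has a bond order of 0.29 for N5-C1 at the transition state, and the carbonyl bond keeps a bond order of 1.44 for C9-O3. On how far each bond has come: C9-N5 has made 52% of its change in bond order, and C1-O3 has made 21% of its change in bond order. For the breaking bond, N5-C1 has made 72% of its change in bond order. Averaged over the set, the three forming and breaking bonds have made 48% of their change in bond order on average.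

The charges around the ring are worth writing down too. The calculation gives a charge of -0.54 e on O3 and a charge of 0.37 e on C1. On the other pair it gives a charge of 0.14 e on C9 and a charge of -0.42 e on N5.

Then the energies. The calculation gives a barrier of 45.0 kcal/mol above the separate reactants. Between the two sides it gives a reaction energy that comes to -19.1 kcal/mol. For the way back it gives a reverse barrier of 64.1 kcal/mol above the product.

Verdicts, item by item. On the height: the blind forecast of 45.0 kcal/mol for the barrier came out exactly right, which counts as a hit. On the position of the saddle point: the blind forecast that the transition state would be central holds: this is a central transition state. On the carbon-nitrogen contact: the blind forecast of 2.05 Å for C9-N5 at the transition state came out 0.22 Å too long. On the carbon-oxygen contact: the forecast of 1.95 Å for C1-O3 came out 0.22 Å too short.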